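In `COC(=O)[C@]1(SC)C[C@H:9]2[CH:1]=[CH:4][C@@H:8]1[N:3]=[N:6]2>>COC(=O)[C@]1(SC)C[CH:9]=[CH:1][CH:4]=[CH:8]1.[N:6]#[N:3]` two bonds have to break, C9-N6 and N3-C8, and both belong to the bridge of two nitrogen atoms that spans C9 and C8. No bond is drawn between atoms that were apart in the reactant. The remaining changes lie within the existing skeleton: C9-C1 rises to a double bond, C8-C4 rises to a double bond, and C4-C1 drops to a single bond. The nitrogen pair leaves as a separate molecule, with N6-N3 drawn as a triple bond. What stays behind is a six-membered carbon ring, and C8 is bonded to the ring carbon that carries the ester group and the methylsulfanyl group.

As drawn, from left to right, this step is a retro-Diels-Alder loss of dinitrogen from the bicyclic adduct of an azine and an alkene.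

How high is the saddle point of this step, and how far does that number differ from level to level? The saddle point and the minima on both sides were optimised at B3LYP-D3(BJ)/def2-SVP, and every other level enters as a single point on those structures. For what follows, read every energy as electronic energy at B3LYP-D3(BJ)/def2-SVP in the gas phase unless the sentence names something else, and every barrier as measured from the reactant at its lowest located minimum.

For the step from the bicyclic reactant, the calculation finds an 8.1 kcal/mol barrier above the reactant at its lowest located minimum, in electronic energy at B3LYP-D3(BJ)/def2-SVP in the gas phase. The first single point yields a 7.0 kcal/mol barrier above the reactant at its lowest located minimum, in electronic energy at B3LYP/6-31G(d)//B3LYP-D3(BJ)/def2-SVP in the gas phase. A different functional with a different basis set brings a 10.3 kcal/mol barrier above the reactant at its lowest located minimum, in electronic energy at PBE0-D3(BJ)/def2-TZVP//B3LYP-D3(BJ)/def2-SVP in the gas phase. The two single points still open differ from each other in basis set. One of them comes to a 12.4 kcal/mol barrier above the reactant at its lowest located minimum, in electronic energy at ωB97X-D/def2-SVP//B3LYP-D3(BJ)/def2-SVP in the gas phase. Its partner comes to an 11.0 kcal/mol barrier above the reactant at its lowest located minimum, in electronic energy at ωB97X-D/def2-TZVP//B3LYP-D3(BJ)/def2-SVP in the gas phase.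

What separates the two ends of the reaction? Starting from the optimised minima and the separate products, the calculation arrives at a reaction energy between the separate, relaxed molecules of the two sides, in electronic energy at B3LYP-D3(BJ)/def2-SVP in the gas phase that comes to -37.3 kcal/mol. Next comes a reaction energy between the separate, relaxed molecules of the two sides, in electronic energy at B3LYP/6-31G(d)//B3LYP-D3(BJ)/def2-SVP in the gas phase that comes to -41.4 kcal/mol. The following single point yields a reaction energy between the separate, relaxed molecules of the two sides, in electronic energy at PBE0-D3(BJ)/def2-TZVP//B3LYP-D3(BJ)/def2-SVP in the gas phase that comes to -32.9 kcal/mol. The first of the pair that closes the series has a reaction energy between the separate, relaxed molecules of the two sides, in electronic energy at ωB97X-D/def2-SVP//B3LYP-D3(BJ)/def2-SVP in the gas phase that comes to -35.2 kcal/mol. Its partner has a reaction energy between the separate, relaxed molecules of the two sides, in electronic energy at ωB97X-D/def2-TZVP//B3LYP-D3(BJ)/def2-SVP in the gas phase that comes to -40.6 kcal/mol.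

How does each barrier stand against the one at the level of the geometry? The levels keep the same sequence here. Taking the different functional to begin with, going from B3LYP-D3(BJ)/def2-SVP to PBE0-D3(BJ)/def2-TZVP//B3LYP-D3(BJ)/def2-SVP, in electronic energy in the gas phase, raises the barrier, counted from the reactant at its lowest located minimum, by 2.2 kcal/mol. For the pair that closes the series, going from B3LYP-D3(BJ)/def2-SVP to ωB97X-D/def2-SVP//B3LYP-D3(BJ)/def2-SVP, in electronic energy in the gas phase, raises the barrier, counted from the reactant at its lowest located minimum, by 4.3 kcal/mol. Finally, going from B3LYP-D3(BJ)/def2-SVP to ωB97X-D/def2-TZVP//B3LYP-D3(BJ)/def2-SVP, in electronic energy in the gas phase, raises the barrier, counted from the reactant at its lowest located minimum, by 2.9 kcal/mol.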